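I start with what is drawn. The diene is `[CH2:6]=[CH:5]/[CH:7]=[CH:9]/c1ccco1`. Its four reacting carbons run C6, C5, C7, C9. C6 is a plain methylene end. C9 carries the furyl ring. The other molecule is `N#C/[CH:8]=[CH:1]\C#N`. Its alkene carbons C8 and C1 each bear a cyano group, both on one side of the double bond.

Next, the bonds. C6-C8 forms. C9-C1 forms. C6-C5 drops to a single bond, and so do C7-C9 and C8-C1. C5-C7 rises to a double bond. The product is `N#C[C@H]1[C@@H](C#N)CC=C[C@H]1c1ccco1`. The reacting atoms form a ring of six at the transition state, and its shape is endo.

How high should the climb be? The forecaster reasoned that the furyl group feeds electron density into the diene. It reasoned that this pairs with a dienophile made electron-poor by its cyano groups. The two cyano groups should bring the barrier down against a plain alkene, while the cis arrangement and the furyl group were expected to cost something. For the reaction energy, the forecaster argued that two pi bonds become two sigma bonds. It thought that the lost conjugation between furan and diene would take a part of that back.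

Now I need an energy, and a convention before it: energies are given in electronic energy at ωB97M-V/def2-TZVP//B3LYP-D3(BJ)/def2-SVP in the gas phase, unless something else is named, and a barrier is counted from the separated molecules. The saddle point then stands at a barrier of 15.9 kcal/mol in electronic energy above the separated molecules at ωB97M-V/def2-TZVP//B3LYP-D3(BJ)/def2-SVP in the gas phase. On that climb, the blind forecast of 17.5 kcal/mol for the barrier in electronic energy above the separated molecules at ωB97M-V/def2-TZVP//B3LYP-D3(BJ)/def2-SVP in the gas phase lies 1.6 kcal/mol over the calculated value and counts as a hit. The product side gives a reaction energy in electronic energy between the separate, relaxed molecules of the two sides at ωB97M-V/def2-TZVP//B3LYP-D3(BJ)/def2-SVP in the gas phase that comes to -44.0 kcal/mol. The blind forecast of -40.0 kcal/mol for the reaction energy in electronic energy between the separate, relaxed molecules of the two sides at ωB97M-V/def2-TZVP//B3LYP-D3(BJ)/def2-SVP in the gas phase lies 4.0 kcal/mol over the calculated value.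

I change the kind of energy, one step at a time. With vibrations at their zero point, going from electronic energy to electronic energy with zero-point energy at B3LYP-D3(BJ)/def2-SVP in the gas phase raises the barrier, counted from the separated molecules, by 1.5 kcal/mol. Then the thermal terms: going from electronic energy to enthalpy at B3LYP-D3(BJ)/def2-SVP in the gas phase moves the barrier, counted from the separated molecules, by 0.8 kcal/mol, which counts as about the same. Then comes free energy, where going from electronic energy to free energy (harmonic, 1 atm) at B3LYP-D3(BJ)/def2-SVP in the gas phase raises the barrier, counted from the separated molecules, by 14.5 kcal/mol. Treating the soft vibrations differently, I get a barrier of 31.2 kcal/mol in free energy (low modes after Grimme, 1 atm) above the separated molecules at ωB97M-V/def2-TZVP//B3LYP-D3(BJ)/def2-SVP in the gas phase. The standard state of a free energy for dissolved species fixes every species at a concentration of one mole per litre, where the gas convention fixes a pressure of one atmosphere. With that choice the calculation yields a barrier of 28.5 kcal/mol in free energy (harmonic, 1 M) above the separated molecules at ωB97M-V/def2-TZVP//B3LYP-D3(BJ)/def2-SVP in the gas phase.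

Last, I move the zero. The two molecules form a complex on the way in. Counting from there I find a barrier of 17.8 kcal/mol in electronic energy above the complex of the two partners at ωB97M-V/def2-TZVP//B3LYP-D3(BJ)/def2-SVP in the gas phase.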